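`C/[N:7]=[CH:6]/[CH:2]=[C:8](/c1ccoc1)[O:1][SiH:4](C)C`

Bond to make, N7-Si4; bond to break, O1-Si4; the step as drawn is `C/[N:7]=[CH:6]/[CH:2]=[C:8](/c1ccoc1)[O:1][SiH:4](C)C>>C[N:7](/[CH:6]=[CH:2]\[C:8](c1ccoc1)=[O:1])[SiH:4](C)C`. As drawn, from left to right, this step is a 1,5-shift of a silyl group from oxygen to nitrogen. Note to self: keep the two ends of the reactant straight. One end is a silyl enol ether: O1 is bonded to C8 and to Si4, and Si4 carries one hydrogen and two methyl groups. C8 also bears a furan ring, attached through a ring carbon that does not touch the ring oxygen, and C8 is double-bonded to C2. The other end is an imine: N7 bears a methyl group and is double-bonded to C6. C6 and C2 each carry one hydrogen, and a single bond joins them. So the chain O1, C8, C2, C6, N7 links the oxygen to the nitrogen through three carbons. As drawn, O1 and C6 stand cis across C2-C8. Both molecules are neutral, with no formal charges anywhere. Si4 keeps its hydrogen and both methyl groups, and the furan ring keeps all its bonds; the silicon just changes partner. Four bonds change order along the chain: C8-O1 and C6-C2 each rise to a double bond, while N7-C6 and C2-C8 each drop to a single bond. What is new in the product: C8 is now a ketone carbon holding the furan ring, N7 is an amine nitrogen with single bonds to its methyl group, C6 and Si4, and the carbon-carbon double bond now joins C6 and C2, with N7 and C8 cis across it. Both barriers are electronic energies in the gas phase, counted from the reactant at its lowest located minimum, on geometries from B3LYP-D3(BJ)/def2-SVP. The barrier of this step: 2.6 kcal/mol at B3LYP-D3(BJ)/def2-SVP; 2.9 kcal/mol at ωB97M-V/def2-TZVP; the move, +0.3 kcal/mol. Of its class 46 steps are computed alike: for them that move has a median of 0.0 kcal/mol, and eight of ten lie between -0.8 kcal/mol and +1.3 kcal/mol: this step lies inside that span. The class's median move, 0.0 kcal/mol, is small: what counts on a next step of this class computed alike is the allowance: the barrier at B3LYP-D3(BJ)/def2-SVP with the median added came within 1.3 kcal/mol of the barrier at ωB97M-V/def2-TZVP in eight of ten or more of these steps. For this step the sum is 2.6 kcal/mol and the barrier at ωB97M-V/def2-TZVP 2.9 kcal/mol: 0.3 kcal/mol apart, within the allowance; without the median added the miss is 0.3 kcal/mol; this step is one of the 46 steps counted.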